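In `N#Cc1ccc([C:3]#[N+:2][CH2-:9])cc1.Fc1cc(F)cc([C:8]#[N:6])c1>>N#Cc1ccc([C:3]2=[N:2][CH2:9][N:6]=[C:8]2c2cc(F)cc(F)c2)cc1`, no bond has to be broken outright and two have to be made, C3-C8 and C9-N6. As drawn, from left to right, this step is a 1,3-dipolar cycloaddition of a nitrile ylide to a cyano group. The ylide is a chain of three heavy atoms, C3, N2 and C9. Its carbon C3 carries a benzene ring with a cyano group in the para position, and it is drawn with a triple bond to N2. The nitrogen N2 bears the formal positive charge and is joined by a single bond to C9, a methylene carbon with two hydrogens and the formal negative charge. The partner is a benzonitrile whose ring has a fluorine atom at each of the two meta positions. Its reacting cyano group consists of C8, which carries that ring, and the terminal nitrogen N6, joined to C8 by a triple bond; neither atom bears a formal charge. The two ends of the ylide chain pair with the two ends of this group: C3 bonds to the cyano carbon C8, and C9 bonds to the cyano nitrogen N6. The new bonds C3-C8 and C9-N6 close a five-membered ring of C3, N2, C9, N6 and C8. In that ring C8-N6 drops to a double bond, a second double bond joins C3 to N2, and the formal charges are gone. The methylene carbon C9 now stands between the two ring nitrogens, and a single bond links the two aryl-bearing carbons. Measured from the separated molecules, the two barriers share one level, B3LYP-D3(BJ)/def2-SVP, which also gave geometries and harmonic frequencies; each gas counts as ideal, 1 atm, 298.15 K; in this class two molecules meet at the saddle point. A free energy of activation holds more than the electronic barrier: the changes in zero-point energy and thermal enthalpy, and the entropy change times minus the temperature. This step shows 3.1 kcal/mol as electronic barrier and 15.9 kcal/mol in free energy, hence a correction of +12.8 kcal/mol. +12.1 kcal/mol is the entropy term by itself: where two molecules moved and turned freely, one unit does so at the saddle point, and the rest has become vibration. A median correction of +13.3 kcal/mol comes from 34 counted steps of the class; the range +12.7 kcal/mol to +14.2 kcal/mol covers four of five; the step told here lies inside that range. Adding 13.3 kcal/mol to the electronic barrier of each of these steps gave the one in free energy to within 0.9 kcal/mol in at least four cases in five: the margin to keep. Applied here the rule yields 16.4 kcal/mol, the calculation 15.9 kcal/mol; that leaves 0.5 kcal/mol, which is inside the margin.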